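The forecaster pictured the step as the shift of a methyl group from an oxygen atom to the nitrogen atom next to it. The drawn reaction is `N[C:7](=O)[N:9](N)[O:8][CH3:1]>>N[C:7](=O)[N+:9](N)([O-:8])[CH3:1]`. Between reactant and product two bonds change as drawn: C1-O8 breaks and C1-N9 forms. N9 and O8 are bonded to each other on both sides, so the three reacting atoms make a three-membered ring at the saddle point. In the product N9 carries a formal positive charge and O8 a formal negative one, while the reactant is drawn without formal charges.

From these structures the forecaster reasoned that a product with separated charges should lie above the neutral reactant when no solvent surrounds it. It reasoned further that N9 would give up the sharing of its lone pair with the carbonyl group on becoming a four-bonded centre, and that this should make the product less favourable still. The forecaster pictured the methyl carbon at the saddle point as bridging N9 and O8, partly bonded to both. It thought that such a bridge between two directly bonded heteroatoms should be poor in orbital terms and should draw little help from the amino and carbonyl substituents, so that the barrier was expected to be large. Because the product was expected to lie above the reactant, the forecaster concluded that the transition state should look like the product, with the forming bond expected to be already short and the breaking bond expected to be stretched.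

Now the geometry that the calculation gives. The three-membered ring at the saddle point shows lengths of 1.86 Å for C1-N9 and 1.94 Å for C1-O8 at the transition state. For what follows, by bond order is meant the Wiberg bond order in the IAO basis, by charge the IAO charge, at B3LYP-D3(BJ)/def2-SVP on the data set's geometries. The calculation gives C1-N9 with a bond order of 0.46 at the transition state and C1-O8 with a bond order of 0.37. On how far each has come: C1-N9 has made 48% of its change in bond order, and C1-O8 has made 64% of its change in bond order. The bond from N9 to the carbonyl carbon is drawn single on both sides, and the calculation gives N9-C7 with a bond order of 0.95. The charges on the three ring atoms come out as N9 with a charge of 0.11 e, C1 with a charge of -0.14 e and O8 with a charge of -0.56 e. As a single figure for the two bonds, on average the two forming and breaking bonds stand at 56% of their change in bond order.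

The remaining question is how high the saddle point lies. A word on conventions: unless something else is named, an energy here is an electronic energy at B3LYP-D3/TZVP in the gas phase, and a barrier is counted from the reactant as the data set optimised it on its own. The energies are the RGD1 data set's own, at B3LYP-D3/TZVP; the set assigned the saddle point to this reaction with a trained classifier and reports no path followed from it at a DFT level; bond orders and charges are ours, at B3LYP-D3(BJ)/def2-SVP on the data set's geometries. For the forward direction the calculation gives a barrier of 71.7 kcal/mol in electronic energy at B3LYP-D3/TZVP in the gas phase (above the reactant as the data set optimised it on its own). For the two sides of the reaction it gives a reaction energy of 12.1 kcal/mol in electronic energy at B3LYP-D3/TZVP in the gas phase (between the molecules of the two sides, each as the data set optimised it on its own). For the back reaction it gives a reverse barrier of 59.6 kcal/mol in electronic energy at B3LYP-D3/TZVP in the gas phase (above the product as the data set optimised it on its own).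

The guesses can now be taken one by one. On the forming bond: the blind forecast of 1.88 Å for C1-N9 at the transition state came out 0.02 Å too long, which counts as a hit. On the breaking bond: the forecast of 2.02 Å for C1-O8 came out 0.08 Å too long, which counts as a hit. On the position of the saddle point: the blind forecast that the transition state would be late does not hold: this is a central transition state. On the height of the barrier: the blind forecast of 52.0 kcal/mol for the barrier in electronic energy at B3LYP-D3/TZVP in the gas phase (above the reactant as the data set optimised it on its own) came out 19.7 kcal/mol too low.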